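Take the two molecules as drawn, and look first at what sits on the atoms that will react. In `Br/[CH:2]=[CH:5]/[CH:9]=[CH2:6]` a bromine sits on C2, at one end of the chain C2, C5, C9, C6, and the other end, C6, is a bare methylene end. In `c1cc(C[CH:3]=[O:1])ccn1` the carbonyl carbon C3 carries O1, one hydrogen and a methylene group leading to the pyridine ring.

What can these two do? Both ends of the chain must bond to the carbonyl unit, and you have two ways of pairing them. In the ortho pair, C2-C3 and C6-O1 form. In the meta pair, C6-C3 and C2-O1 form, and bromine and oxygen both end up on C2. Each pairing goes by two names, endo and exo, on paths that share their bonds. That makes four paths: endo ortho to `Br[C@H:2]1[CH:5]=[CH:9][CH2:6][O:1][C@H:3]1Cc1ccncc1`, exo meta to `Br[C@@H:2]1[CH:5]=[CH:9][CH2:6][C@@H:3](Cc2ccncc2)[O:1]1`, endo meta to `Br[C@H:2]1[CH:5]=[CH:9][CH2:6][C@@H:3](Cc2ccncc2)[O:1]1` and exo ortho to `Br[C@@H:2]1[CH:5]=[CH:9][CH2:6][O:1][C@H:3]1Cc1ccncc1`. On all four, a ring of six atoms closes, C5-C9 rises to a double bond and C2-C5, C9-C6 and C3-O1 drop to single bonds.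

Which of the four should show the smallest barrier? From the structures one would expect C3 to be the electron-poor end of the carbonyl. The forecaster reasoned that bromine would push density toward C6 and would help carry positive charge on C2. The forecaster argued that bonding C6 to C3 and O1 to C2 should therefore be the better match. The forecaster judged C2 the poorer nucleophilic end for C3, so both ortho barriers should sit higher. The forecaster thought that the alkyl chain on C3 would earn no reward for an endo placement, so exo should be preferred in each pair. The forecaster expected that the barriers would rise from exo meta through endo meta and exo ortho to endo ortho.

What follows is electronic energy at ωB97M-V/def2-TZVP on geometries from B3LYP-D3(BJ)/def2-SVP in the gas phase, with each barrier counted from the separated molecules, wherever nothing else is named. The blind forecast that the barriers would rise in the order the exo meta path, the endo meta path, the exo ortho path and the endo ortho path stays open: the calculation does not settle it: in rising order of the barrier in electronic energy above the separated molecules at ωB97M-V/def2-TZVP//B3LYP-D3(BJ)/def2-SVP in the gas phase: the endo meta path, 22.3 kcal/mol, and the endo ortho path, 22.7 kcal/mol, and the exo meta path, 23.0 kcal/mol, and the exo ortho path, 23.3 kcal/mol, about the same.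

Now go to the transition states, where the reacting atoms form a ring of six atoms on every path. By bond order is meant the Wiberg bond order in the IAO basis, by charge the IAO charge, at B3LYP-D3(BJ)/def2-SVP. How far have the new bonds come? The calculation has 2.08 Å for C2-C3 and 1.99 Å for C6-O1 at the transition state of the endo ortho path. The transition state of the endo ortho path is central.

Turn to the other pairing, and the optimised structure has 2.00 Å for C6-C3 and 2.08 Å for C2-O1 at the transition state of the exo meta path. C6-C3 is further along than C2-O1 at the transition state of the exo meta path, and the transition state of the exo meta path is central. Its partner in that pairing has 1.92 Å for C6-C3 and 2.16 Å for C2-O1 at the transition state of the endo meta path. At the transition state of the endo meta path, C2-O1 is less advanced than C6-C3, and the transition state of the endo meta path is early. The fourth structure has 2.10 Å for C2-C3 and 1.99 Å for C6-O1 at the transition state of the exo ortho path, and the transition state of the exo ortho path is central.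

Back to the barriers: how do the two endo paths stand to each other? The barrier in electronic energy above the separated molecules at ωB97M-V/def2-TZVP//B3LYP-D3(BJ)/def2-SVP in the gas phase of the endo ortho path and that of the endo meta path lie 0.4 kcal/mol apart, which counts as about the same. The endo meta path and the endo ortho path lie too close to name a winner. And the two meta paths? The barrier in electronic energy above the separated molecules at ωB97M-V/def2-TZVP//B3LYP-D3(BJ)/def2-SVP in the gas phase of the exo meta path and that of the endo meta path lie 0.7 kcal/mol apart, which counts as about the same. Across the four, you get a range of 1.0 kcal/mol between the lowest and the highest value of the barrier in electronic energy above the separated molecules at ωB97M-V/def2-TZVP//B3LYP-D3(BJ)/def2-SVP in the gas phase in the series.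

Now the reaction energies. In rising order of the reaction energy in electronic energy between the separate, relaxed molecules of the two sides at ωB97M-V/def2-TZVP//B3LYP-D3(BJ)/def2-SVP in the gas phase: the exo meta path, -35.0 kcal/mol; the exo ortho path, -31.7 kcal/mol, and the endo ortho path, -30.9 kcal/mol, about the same; the endo meta path, -29.6 kcal/mol.

One more look: the method behind the geometries gives barriers of its own. The ortho pair comes to a barrier on the endo ortho path of 16.0 kcal/mol in electronic energy above the separated molecules at B3LYP-D3(BJ)/def2-SVP in the gas phase. Beside that stands a barrier on the exo ortho path of 17.0 kcal/mol in electronic energy above the separated molecules at B3LYP-D3(BJ)/def2-SVP in the gas phase. The meta pair comes to a barrier on the exo meta path of 17.5 kcal/mol in electronic energy above the separated molecules at B3LYP-D3(BJ)/def2-SVP in the gas phase. Beside that stands a barrier on the endo meta path of 15.9 kcal/mol in electronic energy above the separated molecules at B3LYP-D3(BJ)/def2-SVP in the gas phase.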